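`C=C/[CH:4]=[N+:2](/C)[O-:5].C[N:3]=[CH2:1]`

A vinyl group and one hydrogen on C4, a methyl group on N2, a methyl group on N3, two hydrogens on C1, and nothing on O5 beyond its formal negative charge: that is what the drawing puts at the reacting atoms of `C=C/[CH:4]=[N+:2](/C)[O-:5].C[N:3]=[CH2:1]>>C=C[C@H:4]1[N:2](C)[O:5][CH2:1][N:3]1C`. The step drawn here, read from left to right, is a 1,3-dipolar cycloaddition of a nitrone to an imine.

The nitrone, `C=C/[CH:4]=[N+:2](/C)[O-:5]`, brings three reacting atoms in a row: C4, N2 and O5. C4 is double-bonded to N2, which carries the formal positive charge and is singly bonded to O5. The carbon-carbon double bond of the vinyl group is on the list of changes for nothing here, and it is drawn the same on both sides of the arrow. The imine, `C[N:3]=[CH2:1]`, brings two reacting atoms: C1, a methylene end, double-bonded to N3, and neither of them has a formal charge.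

Two bonds form. C4-N3 joins the carbon end of the nitrone to the nitrogen of the imine. O5-C1 joins the oxygen end of the nitrone to the methylene end of the imine. Worth remembering for this step: nitrone carbon goes to imine nitrogen, nitrone oxygen goes to imine carbon. C4-N2 drops to a single bond, and N3-C1 drops to a single bond. The transition state is the endo one, and at the saddle point the reacting atoms form a ring of five atoms.

The product, `C=C[C@H:4]1[N:2](C)[O:5][CH2:1][N:3]1C`, has a new five-membered ring, running C4, N2, O5, C1, N3 and back to C4, and carries no formal charges. C4 now bears hydrogen, the vinyl group, N2 and N3, and is a stereocentre as drawn.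

Electronic energies in the gas phase, barriers from the separated molecules; both levels on geometries from B3LYP-D3(BJ)/def2-SVP. The barrier of this step: 15.2 kcal/mol at M06-2X/def2-TZVP; 14.0 kcal/mol at ωB97M-V/def2-TZVP; the move, -1.2 kcal/mol. Eight of ten of the 56 steps of its class computed alike show a move between -1.1 kcal/mol and -0.2 kcal/mol, with a median of -0.7 kcal/mol: this step lies under the lower end of that span. Add the class's median to a barrier at M06-2X/def2-TZVP: in eight of ten or more of these steps the sum lay within 0.5 kcal/mol of the barrier at ωB97M-V/def2-TZVP; on a next step of the class allow for as much. For this step the sum is 14.5 kcal/mol and the barrier at ωB97M-V/def2-TZVP 14.0 kcal/mol: 0.5 kcal/mol apart, within the allowance; that allowance is the span's longer side: a step can lie beyond the nearer end of the span and within the allowance; without the median added the miss is 1.2 kcal/mol; this step is itself among the 56 steps counted.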